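`COC[C:7]#[C:6][CH2:9][B:8](OC)OC.[CH2:1]=[O:5]`

The bonds to look at are C7-C1, B8-O5 and C9-B8, in this reaction: `COC[C:7]#[C:6][CH2:9][B:8](OC)OC.[CH2:1]=[O:5]>>COC[C:7](=[C:6]=[CH2:9])[CH2:1][O:5][B:8](OC)OC`. The step drawn here, read from left to right, is a propargylboration of an aldehyde, in which the far end of the triple bond takes the carbonyl carbon over a ring of six.

On the left stand two molecules. One is a boronic ester, a chain in which C7 and C6 share the triple bond, C6 is joined to the methylene carbon C9, and C9 carries B8, which bears two methoxy groups. C7, at the other end of the triple bond, carries a methoxymethyl group. The other molecule is formaldehyde, with C1 double-bonded to O5 and two hydrogens on C1. On the right stands one molecule, an allene whose three carbons run C7, C6, C9. C9 is a methylene end with two hydrogens, and C6 carries nothing beyond its two carbon neighbours. C7 bears the methoxymethyl group and C1, now a methylene linked through O5 to B8. That boron holds three oxygens, which makes the product a borate ester. New on the product side are C7-C1 and B8-O5, and C9-B8 is gone. O5-C1 drops to a single bond, C6-C9 rises to a double bond, and C7-C6 is triple on the left and double on the right.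

The energies are electronic, in the gas phase; by reaction energy is meant the difference between the separate, relaxed molecules of the two sides; only the level of the energy changes: the geometries are those of B3LYP-D3(BJ)/def2-SVP. For this step the calculation gives a reaction energy of -54.2 kcal/mol at B3LYP-D3(BJ)/def2-SVP and of -47.8 kcal/mol at B3LYP-D3(BJ)/def2-TZVP, a shift of +6.4 kcal/mol. Among the 34 steps counted for this class, shifts run from +4.8 kcal/mol to +6.3 kcal/mol in eight cases of ten, with a median of +5.3 kcal/mol; this step is among those counted and lies over that span. For a further step of this class, add 5.3 kcal/mol to its reaction energy at B3LYP-D3(BJ)/def2-SVP to estimate the one at B3LYP-D3(BJ)/def2-TZVP, give or take 1.0 kcal/mol, that span's farthest reach from its median; it is the shift's spread that the margin measures: how near either level comes to the true value is another matter. For this step the rule yields -54.2 kcal/mol plus 5.3 kcal/mol, that is -48.9 kcal/mol; the calculation at B3LYP-D3(BJ)/def2-TZVP has -47.8 kcal/mol, 1.1 kcal/mol away, outside the margin.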